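`C/[C:7](C1OCCO1)=[S+:6]\[O-:8].FC(F)(F)[CH:1]=[CH2:5]`

In this pair of reactions, C7 of `C/[C:7](C1OCCO1)=[S+:6]\[O-:8]` is doubly bonded to S6 and carries a methyl group and a dioxolane ring, and S6 bears O8, with a formal positive charge on sulfur and a formal negative charge on oxygen. The alkene has an unsubstituted methylene end, C5, and at C1 the group that varies: `FC(F)(F)[CH:1]=[CH2:5]` bears a trifluoromethyl group there, and `O=C[CH:1]=[CH2:5]` bears a formyl group. The trifluoromethyl reaction as drawn is `C/[C:7](C1OCCO1)=[S+:6]\[O-:8].FC(F)(F)[CH:1]=[CH2:5]>>C[C@@:7]1(C2OCCO2)[S:6][O:8][C@H:1](C(F)(F)F)[CH2:5]1`. C7-C5 and O8-C1 form, and a ring of five atoms closes; C7-S6 and C5-C1 each drop to a single bond. The one change thus stands on C1 itself, an atom that acquires a new bond, and next to C5.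

The forecaster reasoned that the formyl group would lower the empty pi orbital of the alkene strongly. It reasoned that the same group would polarize the alkene and make C5 the electrophilic end. A trifluoromethyl group should withdraw only inductively, and it should activate the alkene much less. The endo arrangement was expected to carry a repulsive penalty for the trifluoromethyl group. The forecaster concluded that the formyl member would have the lower barrier, and it guessed a size for the gap as well.

Unless something else is named, an energy here is an electronic energy at ωB97M-V/def2-TZVP on geometries from B3LYP-D3(BJ)/def2-SVP in the gas phase, and a barrier is counted from the separated molecules. On the ordering, the blind forecast that the formyl member would have the lower barrier holds: the barrier in electronic energy above the separated molecules at ωB97M-V/def2-TZVP//B3LYP-D3(BJ)/def2-SVP in the gas phase for the trifluoromethyl member, 23.0 kcal/mol, is higher than that for the formyl member, 21.6 kcal/mol. The blind forecast of 4.0 kcal/mol for the gap by which the formyl member would lie below the other, both barriers taken in electronic energy above the separated molecules at ωB97M-V/def2-TZVP//B3LYP-D3(BJ)/def2-SVP in the gas phase, came out 2.6 kcal/mol too large. Placing the trifluoromethyl group on C1 in place of the formyl group, the barrier in electronic energy above the separated molecules at ωB97M-V/def2-TZVP//B3LYP-D3(BJ)/def2-SVP in the gas phase of the trifluoromethyl member lies 1.4 kcal/mol above that of the formyl member.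

Both transition states are endo, with the reacting atoms in a ring of five atoms, and that of the formyl member is s-trans. The bond orders are of Wiberg's kind, in the IAO basis, at B3LYP-D3(BJ)/def2-SVP. The bond that closes on the substituted carbon is the natural place to begin. O8-C1 stands at 30% of its change in bond order at the transition state of the trifluoromethyl member, while O8-C1 stands at 25% of its change in bond order at the transition state of the formyl member. The other forming bond is C7-C5, and here the two members can be set side by side: the two members are about the same in the mean share of their change in bond order that the two forming bonds have made and the share of its change in bond order that C7-C5 has made, all at the transition state. For the formyl member taken on its own, C7-C5 is further along than O8-C1 at the transition state of the formyl member. On how evenly the bonds change, the synchronicity at the transition state of the trifluoromethyl member, 0.85, is larger than that at the transition state of the formyl member, 0.70. As for the position on the path, the transition state is early in both members. At the end of the step, the reaction energy in electronic energy between the separate, relaxed molecules of the two sides at ωB97M-V/def2-TZVP//B3LYP-D3(BJ)/def2-SVP in the gas phase for the trifluoromethyl member, -36.6 kcal/mol, is lower than that for the formyl member, -34.0 kcal/mol. Finally, for the two barriers, the barrier in electronic energy above the separated molecules at B3LYP-D3(BJ)/def2-SVP in the gas phase for the trifluoromethyl member, 11.6 kcal/mol, is higher than that for the formyl member, 10.1 kcal/mol.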